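`Fc1c(F)c(F)c([N:6]=[N+:3]=[N-:5])c(F)c1F.CS(=O)(=O)[C:2]#[N:7]`

A single group separates these two reactions: the substituent on N6 of the azide is pentafluorophenyl in `[N-]=[N+]=Nc1c(F)c(F)c(F)c(F)c1F` and isopropyl in `CC(C)N=[N+]=[N-]`. The partner in both is methanesulfonyl cyanide, `CS(=O)(=O)C#N`. For the pentafluorophenyl member the step is drawn as `Fc1c(F)c(F)c([N:6]=[N+:3]=[N-:5])c(F)c1F.CS(=O)(=O)[C:2]#[N:7]>>CS(=O)(=O)[c:2]1[n:6](-c2c(F)c(F)c(F)c(F)c2F)[n:3][n:5][n:7]1`, and for the isopropyl member as `CC(C)[N:6]=[N+:3]=[N-:5].CS(=O)(=O)[C:2]#[N:7]>>CC(C)[n:6]1[n:3][n:5][n:7][c:2]1S(C)(=O)=O`. The azide supplies N6, N3 and N5, and the cyano group of the partner supplies C2 and N7. N6-C2 forms, and N5-N7 forms at the other end of the azide. The product of each reaction is a tetrazole, a five-membered ring of four nitrogens and one carbon. The varied group therefore stands directly on a reacting atom.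

Three questions are open. How high is the barrier with each group? Does the group alter the way the two new bonds develop at the transition state? And where does each step end?

In what follows, the level is ωB97M-V/def2-TZVP//B3LYP-D3(BJ)/def2-SVP in the gas phase, the energies are given in electronic energy and a barrier is counted from the separated molecules, unless something else is named. In the calculation, going from the pentafluorophenyl member to the isopropyl member lowers the barrier in electronic energy above the separated molecules at ωB97M-V/def2-TZVP//B3LYP-D3(BJ)/def2-SVP in the gas phase by 2.8 kcal/mol, from 15.8 kcal/mol to 13.0 kcal/mol.

Now to the transition states, where bond orders are Wiberg bond orders in the IAO basis, at B3LYP-D3(BJ)/def2-SVP. As for their place on the path, the transition state is early in both members. The group stands on N6, so the bond to ask about is N6-C2, and then N5-N7 at the other end of the azide. How far has each come in each member? The two members are about the same in the mean share of their change in bond order that the two forming bonds have made, the share of its change in bond order that N6-C2 has made and the share of its change in bond order that N5-N7 has made, all at the transition state.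

What remains is how evenly the two bonds change. On that count, the synchronicity at the transition state of the pentafluorophenyl member, 0.76, is larger than that at the transition state of the isopropyl member, 0.68.

Each step ends at its tetrazole, with the varied group on the ring nitrogen N6. For these two end points, the reaction energy in electronic energy between the separate, relaxed molecules of the two sides at ωB97M-V/def2-TZVP//B3LYP-D3(BJ)/def2-SVP in the gas phase for the pentafluorophenyl member, -36.5 kcal/mol, is higher than that for the isopropyl member, -43.6 kcal/mol.

How far does the gap between the members hang on the energy method? For the same two transition states, the barrier in electronic energy above the separated molecules at B3LYP-D3(BJ)/def2-SVP in the gas phase for the isopropyl member, 4.1 kcal/mol, is lower than that for the pentafluorophenyl member, 8.6 kcal/mol.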